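`C[CH2:9][OH:8].FC(F)(F)c1cccc(C[CH:5]=[O:6])c1`

What does the barrier of this step come to, and how does that number change with the kind of energy and the level of theory quoted?

The reacting atoms sit in two molecules. In the first, C9 carries O8, H9 and a methyl group, and O8 carries H8. In the second, C5 is a carbonyl carbon: it is double-bonded to O6, carries a hydrogen of its own, and is joined through a methylene group to a benzene ring, which bears a trifluoromethyl group in the meta position. The step as drawn is `C[CH2:9][OH:8].FC(F)(F)c1cccc(C[CH:5]=[O:6])c1>>C[CH:9]=[O:8].FC(F)(F)c1cccc(C[CH2:5][OH:6])c1`. As drawn, from left to right, this step is an uncatalysed transfer of two hydrogens from an alcohol to a carbonyl group.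

Reading the two sides against each other, H9-C5 and H8-O6 form, while H9-C9 and O8-H8 break. C9-O8 rises to a double bond and C5-O6 drops to a single bond. How high is the saddle point of this change? How far does that height depend on the kind of energy, and how far on the level? And where does the step end?

Energies are given in electronic energy at ωB97M-V/def2-TZVP//B3LYP-D3(BJ)/def2-SVP in the gas phase and a barrier is counted from the complex of the two partners, unless something else is named. The calculation finds a barrier that comes to 35.0 kcal/mol in electronic energy above the complex of the two partners at ωB97M-V/def2-TZVP//B3LYP-D3(BJ)/def2-SVP in the gas phase. Moving on to the zero-point energy, the step has a barrier that comes to 30.6 kcal/mol in electronic energy with zero-point energy above the complex of the two partners at ωB97M-V/def2-TZVP//B3LYP-D3(BJ)/def2-SVP in the gas phase. Enthalpy gives a barrier that comes to 29.5 kcal/mol in enthalpy above the complex of the two partners at ωB97M-V/def2-TZVP//B3LYP-D3(BJ)/def2-SVP in the gas phase. The harmonic treatment of free energy gives a barrier that comes to 31.9 kcal/mol in free energy (harmonic, 1 atm) above the complex of the two partners at ωB97M-V/def2-TZVP//B3LYP-D3(BJ)/def2-SVP in the gas phase. With the low modes treated after Grimme, the step shows a barrier that comes to 31.6 kcal/mol in free energy (low modes after Grimme, 1 atm) above the complex of the two partners at ωB97M-V/def2-TZVP//B3LYP-D3(BJ)/def2-SVP in the gas phase. The standard state of a free energy names the fixed concentration at which each dissolved species is taken, as a fixed pressure does for a gas. A switch of standard state brings a barrier that comes to 31.9 kcal/mol in free energy (harmonic, 1 M) above the complex of the two partners at ωB97M-V/def2-TZVP//B3LYP-D3(BJ)/def2-SVP in the gas phase and a barrier that comes to 31.6 kcal/mol in free energy (low modes after Grimme, 1 M) above the complex of the two partners at ωB97M-V/def2-TZVP//B3LYP-D3(BJ)/def2-SVP in the gas phase.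

How does the level act on this same saddle point? On the geometries optimised at B3LYP-D3(BJ)/def2-SVP, the saddle point's and those of the minima on both sides, the barrier in electronic energy above the complex of the two partners in the gas phase comes to 31.5 kcal/mol at B3LYP-D3(BJ)/def2-SVP, 31.3 kcal/mol at B3LYP-D3(BJ)/def2-TZVP, 34.2 kcal/mol at M06-2X/6-311+G(d,p), 28.3 kcal/mol at PBE0-D3(BJ)/def2-SVP and 35.0 kcal/mol at ωB97M-V/def2-TZVP. Taking the levels one at a time, set against B3LYP-D3(BJ)/def2-SVP, B3LYP-D3(BJ)/def2-TZVP//B3LYP-D3(BJ)/def2-SVP moves the barrier, counted from the complex of the two partners, by 0.2 kcal/mol: the two values count as about the same; both barriers are in electronic energy in the gas phase. For the next level, set against B3LYP-D3(BJ)/def2-SVP, M06-2X/6-311+G(d,p)//B3LYP-D3(BJ)/def2-SVP raises the barrier, counted from the complex of the two partners, by 2.7 kcal/mol; both barriers are in electronic energy in the gas phase. For the remaining one, set against B3LYP-D3(BJ)/def2-SVP, PBE0-D3(BJ)/def2-SVP//B3LYP-D3(BJ)/def2-SVP lowers the barrier, counted from the complex of the two partners, by 3.2 kcal/mol; both barriers are in electronic energy in the gas phase.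

The step ends with a reaction energy that comes to 0.4 kcal/mol in electronic energy between the minima at the two ends of the path at B3LYP-D3(BJ)/def2-SVP in the gas phase. It also ends with a reaction energy that comes to -0.9 kcal/mol in electronic energy between the minima at the two ends of the path at ωB97M-V/def2-TZVP//B3LYP-D3(BJ)/def2-SVP in the gas phase.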